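Notes to self on `COC(=O)[N-:3][N+:8](C)=[CH2:4].CO[CH:2]=[CH2:6]>>COC(=O)[N:3]1[N:8](C)[CH2:4][C@@H:2](OC)[CH2:6]1`. Start with what sits where. In `COC(=O)[N-:3][N+:8](C)=[CH2:4]` the reacting atoms are N3, N8 and C4. N3 carries the formal negative charge and is bonded to the carbonyl carbon of a methyl carbamate group. N8 carries the formal positive charge and a methyl group, and it is drawn with a double bond to the methylene C4. In `CO[CH:2]=[CH2:6]` the alkene carbon C2 carries a methoxy group, and C6 is a plain methylene end.

Two new bonds close the ring: C4-C2 forms and N3-C6 forms. C4-N8 drops to a single bond, and C2-C6 drops to a single bond as well. The product `COC(=O)[N:3]1[N:8](C)[CH2:4][C@@H:2](OC)[CH2:6]1` is a five-membered ring made of N3, N8, C4, C2 and C6. The methoxy-bearing C2 ends up next to C4, while C6 is joined to the carbamate nitrogen. C2 becomes a stereocentre. The saddle point that was located is the endo one.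

What is open: how high is the barrier, what is the reaction energy, and how does the barrier differ once other levels are put on the same optimised structures?

Convention for everything below: the level is B3LYP-D3(BJ)/def2-SVP in the gas phase and the energies are given in electronic energy, unless something else is named; a barrier is counted from the separated molecules. For the geometry's own level the calculation finds a barrier in electronic energy above the separated molecules at B3LYP-D3(BJ)/def2-SVP in the gas phase that comes to 6.1 kcal/mol. The ring closure comes with a -46.3 kcal/mol reaction energy in electronic energy between the separate, relaxed molecules of the two sides at B3LYP-D3(BJ)/def2-SVP in the gas phase.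

Now the single points, taken by name. Keeping to the same family, one level yields a barrier in electronic energy above the separated molecules at B3LYP-D3(BJ)/6-31G(d)//B3LYP-D3(BJ)/def2-SVP in the gas phase that comes to 6.4 kcal/mol. Against the geometry's own level, in electronic energy in the gas phase, the change from B3LYP-D3(BJ)/def2-SVP to B3LYP-D3(BJ)/6-31G(d)//B3LYP-D3(BJ)/def2-SVP moves the barrier, counted from the separated molecules, by 0.3 kcal/mol, which counts as about the same. Its reaction energy is a -46.3 kcal/mol reaction energy in electronic energy between the separate, relaxed molecules of the two sides at B3LYP-D3(BJ)/6-31G(d)//B3LYP-D3(BJ)/def2-SVP in the gas phase.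

Next in the family comes a barrier in electronic energy above the separated molecules at B3LYP/6-31G(d)//B3LYP-D3(BJ)/def2-SVP in the gas phase that comes to 14.1 kcal/mol. Here in electronic energy in the gas phase, the change from B3LYP-D3(BJ)/def2-SVP to B3LYP/6-31G(d)//B3LYP-D3(BJ)/def2-SVP raises the barrier, counted from the separated molecules, by 8.1 kcal/mol. Alongside stands a -39.8 kcal/mol reaction energy in electronic energy between the separate, relaxed molecules of the two sides at B3LYP/6-31G(d)//B3LYP-D3(BJ)/def2-SVP in the gas phase.

On to the next name, which has a barrier in electronic energy above the separated molecules at PBE0-D3(BJ)/def2-SVP//B3LYP-D3(BJ)/def2-SVP in the gas phase that comes to 5.2 kcal/mol. For the shift, in electronic energy in the gas phase, the change from B3LYP-D3(BJ)/def2-SVP to PBE0-D3(BJ)/def2-SVP//B3LYP-D3(BJ)/def2-SVP moves the barrier, counted from the separated molecules, by 0.9 kcal/mol, which counts as about the same. This level also has a -55.2 kcal/mol reaction energy in electronic energy between the separate, relaxed molecules of the two sides at PBE0-D3(BJ)/def2-SVP//B3LYP-D3(BJ)/def2-SVP in the gas phase.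

Two levels remain, both of one further family. One has a barrier in electronic energy above the separated molecules at M06-2X/6-311+G(d,p)//B3LYP-D3(BJ)/def2-SVP in the gas phase that comes to 10.9 kcal/mol. Computed on the same structures, in electronic energy in the gas phase, the change from B3LYP-D3(BJ)/def2-SVP to M06-2X/6-311+G(d,p)//B3LYP-D3(BJ)/def2-SVP raises the barrier, counted from the separated molecules, by 4.8 kcal/mol. The reaction energy there is a -48.2 kcal/mol reaction energy in electronic energy between the separate, relaxed molecules of the two sides at M06-2X/6-311+G(d,p)//B3LYP-D3(BJ)/def2-SVP in the gas phase. The other has a barrier in electronic energy above the separated molecules at M06-2X/def2-TZVP//B3LYP-D3(BJ)/def2-SVP in the gas phase that comes to 13.2 kcal/mol. With it goes a -45.4 kcal/mol reaction energy in electronic energy between the separate, relaxed molecules of the two sides at M06-2X/def2-TZVP//B3LYP-D3(BJ)/def2-SVP in the gas phase. As for its shift, in electronic energy in the gas phase, the change from B3LYP-D3(BJ)/def2-SVP to M06-2X/def2-TZVP//B3LYP-D3(BJ)/def2-SVP raises the barrier, counted from the separated molecules, by 7.1 kcal/mol.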